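How close can somebody get to the barrier and the transition state of this reaction from the structures alone?

Let us begin with what the forecaster could see, and what it could not. It had the reaction as drawn, `CC(C)(C)[C:9]#[N+:1][N-:5]C.FC(F)(F)[C:6]#[CH:8]>>CC(C)(C)[c:9]1[n:1][n:5](C)[c:6](C(F)(F)F)[cH:8]1`, along with the bonds that change, the level and the medium. What it lacked was every number of the calculation. As drawn, from left to right, this step is a 1,3-dipolar cycloaddition of a nitrile imine to an alkyne. Partner A is `C[N-:5][N+:1]#[C:9]C(C)(C)C`, which bears N1, N5 and C9, and partner B is `[CH:8]#[C:6]C(F)(F)F`, which bears C6 and C8.

Now read the drawing with me. Partner A is a chain of three atoms, C9, N1 and N5, with a formal positive charge on N1 and a formal negative charge on N5. C9 carries the tert-butyl group and N5 carries the methyl group. Partner B has a triple bond between C6 and C8, with the trifluoromethyl group on C6 and a hydrogen on C8. C9-C8 forms and N5-C6 forms, and these two new bonds close a ring of five atoms: C9, N1, N5, C6 and C8.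

From here the forecaster had only reasoning to work with. The forecaster reasoned that the trifluoromethyl group would pull electron density out of the alkyne and lower its empty orbital. It reasoned that the alkyl groups on partner A would raise the filled orbital of the dipole and strengthen the match. The forecaster thought that C8 would be the alkyne carbon most open to attack by C9, so C9-C8 should be the shorter of the two forming bonds at the transition state. It expected both of them to remain long there. The forecaster inferred that creating the new ring should make the step strongly exothermic. It judged that the match between the partners should set the height of the barrier. The forecaster concluded that a strongly exothermic step with long forming bonds should have an early transition state.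

Now we can turn to the calculation. The path has a single stage, and the transition state on it has a single imaginary frequency of 249i cm-1.

Take C9-C8. The optimised structure has a C9-C8 distance of 2.40 Å at the transition state. The forecast of 2.20 Å for C9-C8 was 0.20 Å too short.

On the nitrogen side of the ring, the same structure shows an N5-C6 distance of 2.43 Å. The forecast of 2.42 Å for N5-C6 was 0.01 Å too short, which counts as a hit. The ring closes with a C9-C8 distance of 1.42 Å at the product end of the path and an N5-C6 distance of 1.36 Å.

Lengths are one measure, and the state of the bonds is another. By bond order is meant the Wiberg bond order in the IAO basis, by charge the IAO charge, at B3LYP-D3(BJ)/def2-SVP. How far have the forming bonds come? The saddle point carries C9-C8 with a bond order of 0.20 at the transition state and N5-C6 with a bond order of 0.16. Alongside them stand N1-N5 with a bond order of 1.48, C9-N1 with a bond order of 2.10 and C8-C6 with a bond order of 2.65. C9-C8 has covered 14% of the way to its product bond order, and N5-C6 has covered 12% of the way to its product bond order. The two forming bonds have made 13% of their change in bond order on average. The blind forecast that the transition state would be early holds: the transition state is early. At the transition state, C9-C8 and N5-C6 are about equally far along. The motion across the saddle point divides between the two contacts: C9-C8 makes up 62% of the stretching of the two forming bonds in the imaginary mode, and N5-C6 makes up 38% of the stretching of the two forming bonds in the imaginary mode.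

What happens to the charge as the partners meet? Partner A has given up 0.13 e of charge at the transition state, and partner B has taken up 0.13 e of charge at the transition state. At one end of the forming ring the calculation has C9 with a charge of -0.09 e at the reactant end of the path and C9 with a charge of 0.00 e at the transition state.

That leaves the energies. Unless the sentence names something else, read every energy as electronic energy with zero-point energy at ωB97M-V/def2-TZVP on geometries from B3LYP-D3(BJ)/def2-SVP in the gas phase and every barrier as measured from the separated molecules. The cost of deforming each partner to its transition-state shape is the next question. The electronic distortion energy of partner B at B3LYP-D3(BJ)/def2-SVP in the gas phase, 5.3 kcal/mol, is smaller than that of partner A, 6.6 kcal/mol. Against that cost stands an electronic interaction energy of -14.2 kcal/mol between the two distorted partners at the transition state at B3LYP-D3(BJ)/def2-SVP in the gas phase. The step as a whole carries a -113.6 kcal/mol reaction energy in electronic energy with zero-point energy between the separate, relaxed molecules of the two sides at ωB97M-V/def2-TZVP//B3LYP-D3(BJ)/def2-SVP in the gas phase.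

Last comes the height of the climb. One treatment gives a 3.3 kcal/mol barrier in electronic energy with zero-point energy above the separated molecules at M06-2X/def2-TZVP//B3LYP-D3(BJ)/def2-SVP in the gas phase. The other gives a 2.2 kcal/mol barrier in electronic energy with zero-point energy above the separated molecules at ωB97M-V/def2-TZVP//B3LYP-D3(BJ)/def2-SVP in the gas phase. The blind forecast of 10.5 kcal/mol for the barrier in electronic energy with zero-point energy above the separated molecules at ωB97M-V/def2-TZVP//B3LYP-D3(BJ)/def2-SVP in the gas phase was 8.3 kcal/mol too high.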